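Which bonds change in this azide, and how high is the barrier of the step?

Let us start from the drawing: `C1CC([C:5](=[CH2:1])[CH2:8][N:6]=[N+:3]=[N-:7])C1>>C1CC([C:5]([CH2:1][N:7]=[N+:3]=[N-:6])=[CH2:8])C1`. C5 carries a cyclobutyl group and stands between two methylene carbons, joined to C1 by a double bond and to C8 by a single bond. C8 carries the azide chain, attached through N6. The chain runs from N6 through the positively charged N3 to N7, which bears the formal negative charge. C1 carries only its two hydrogens and its bond to C5.

As drawn, from left to right, this step is a [3,3]-sigmatropic shift of an allylic azide (Winstein rearrangement). The molecules on the two sides of this step are the same, though atoms have changed places: the step is degenerate.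

Now follow the labelled atoms. The terminal nitrogen N7 reaches C1, and N7-C1 forms. At the other end of the chain, N6-C8 breaks. Within the carbon chain, C8-C5 rises to a double bond and C5-C1 drops to a single bond. C8 is now the methylene end of the alkene. C1 carries the azide chain through N7, and the formal negative charge stands on N6 as drawn.

Each barrier stands above the reactant at its lowest located minimum; all barriers rest on electronic energies from B3LYP-D3(BJ)/def2-SVP; a solvent model enters by single points alone, on the geometries optimised in the gas phase. This step's barrier is 25.8 kcal/mol in the gas phase and 24.9 kcal/mol in a conductor-like polarizable continuum model of toluene, a shift of -0.9 kcal/mol with the change of medium. In the class as counted, 140 steps, the same change of medium shifts the barrier by -0.9 kcal/mol in the median, and by -1.4 kcal/mol to -0.4 kcal/mol in eight of ten; this step is one of the counted; it lies within that span. If a further step of this class is in question, the barrier in the gas phase less 0.9 kcal/mol serves as the estimate of the one in the conductor-like model of toluene, the margin being 0.5 kcal/mol (so far does the span reach from its median); no error of a continuum model is in that margin, only the spread of the shift; with 0.5 kcal/mol of margin on 0.9 kcal/mol, eight cases of ten share the sign of the shift, while its size runs from -1.4 kcal/mol to -0.4 kcal/mol. For the step at hand, 25.8 kcal/mol less 0.9 kcal/mol gives 24.9 kcal/mol, the very value computed in the conductor-like model of toluene, to the tenth; the barrier in the gas phase, left as it is, lies 0.9 kcal/mol from the value computed in the conductor-like model of toluene.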